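`O=[C:6]=[C:5](Cl)Cl.CC[C:4]#[C:2]F`

Two chlorine atoms sit on C5, an oxygen on C6, a fluorine atom on C2 and an ethyl group on C4, in the step `O=[C:6]=[C:5](Cl)Cl.CC[C:4]#[C:2]F>>CC[C:4]1=[C:2](F)[C:6](=O)[C:5]1(Cl)Cl`. What has to change? C5-C4 forms and C6-C2 forms, and the product is a four-membered ring of C2, C4, C5 and C6. C5-C6 drops to a single bond. C2-C4 is drawn triple on the left and double on the right.

The step drawn here, read from left to right, is a [2+2] cycloaddition of a ketene with an alkyne to a cyclobutenone.

What stands behind any number for this step? The saddle point and the minima on both sides were optimised at B3LYP-D3(BJ)/def2-SVP, and every other level is a single point on those structures. A barrier belongs to its level, and three things have to be known. How high is the saddle point at the level of the optimisation? What do the other two levels give for this same saddle point? By how much does the number differ from one level to the next?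

For the numbers, one convention: what follows is electronic energy at B3LYP-D3(BJ)/def2-SVP in the gas phase, with each barrier counted from the separated molecules, wherever nothing else is named.

The saddle point, as optimised, comes with a barrier of 8.3 kcal/mol at B3LYP-D3(BJ)/def2-SVP in the gas phase, in electronic energy, above the separated molecules. What does a single point with another functional and another basis set give? The calculation finds a barrier of 13.5 kcal/mol at ωB97M-V/def2-TZVP//B3LYP-D3(BJ)/def2-SVP in the gas phase, in electronic energy, above the separated molecules. And the remaining level, on the same structures? There the saddle point comes with a barrier of 13.3 kcal/mol at ωB97X-D/6-311+G(d,p)//B3LYP-D3(BJ)/def2-SVP in the gas phase, in electronic energy, above the separated molecules.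

A barrier leaves open where the product lies relative to the starting molecules, and that question needs numbers of its own. The optimised minima show a -73.0 kcal/mol reaction energy at B3LYP-D3(BJ)/def2-SVP in the gas phase, in electronic energy, between the separate, relaxed molecules of the two sides. The first single point brings a -71.4 kcal/mol reaction energy at ωB97M-V/def2-TZVP//B3LYP-D3(BJ)/def2-SVP in the gas phase, in electronic energy, between the separate, relaxed molecules of the two sides. Next comes a -74.4 kcal/mol reaction energy at ωB97X-D/6-311+G(d,p)//B3LYP-D3(BJ)/def2-SVP in the gas phase, in electronic energy, between the separate, relaxed molecules of the two sides.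

One question is still open: how large is the step from the barrier of the optimisation to each single-point barrier? Take the levels in the same order as before. From B3LYP-D3(BJ)/def2-SVP to ωB97M-V/def2-TZVP//B3LYP-D3(BJ)/def2-SVP the barrier, counted from the separated molecules, rises by 5.2 kcal/mol; both barriers are in electronic energy in the gas phase. For the remaining single point, from B3LYP-D3(BJ)/def2-SVP to ωB97X-D/6-311+G(d,p)//B3LYP-D3(BJ)/def2-SVP the barrier, counted from the separated molecules, rises by 5.0 kcal/mol; both barriers are in electronic energy in the gas phase.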